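Which groups sit on the reacting atoms of `C[Si](C)(C)[C:1]1=[CH:3][O:4][C@H:2]1C>>C[Si](C)(C)/[C:1](=[CH:2]/C)[CH:3]=[O:4]`?

As drawn, from left to right, this step is a four-electron ring opening of a 2H-oxete.

In the reactant `C[C@@H:2]1[O:4][CH:3]=[C:1]1[Si](C)(C)C`, a four-membered ring of C1, C3, O4 and C2, the trimethylsilyl group stands on C1 and a methyl group on C2. C2 also bears one hydrogen and is a stereocentre, and C3 bears one hydrogen. O4 carries no group and lies between C3 and C2.

Which bond breaks, and which bonds change their order? O4-C2 breaks, and the ring opens. C1-C2 rises to a double bond, O4-C3 rises to a double bond, and C3-C1 drops to a single bond.

What molecule does this make? The product `C/[CH:2]=[C:1](\[CH:3]=[O:4])[Si](C)(C)C` is an open-chain aldehyde, with C3 and O4 as its aldehyde group on C1.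

Each barrier stands above the reactant at its lowest located minimum; the barriers told here are electronic energies, all at B3LYP-D3(BJ)/def2-SVP; the structures are the gas-phase ones throughout, and a solvent model is laid on them in single-point calculations. The barrier of this step is 27.8 kcal/mol in the gas phase, 25.8 kcal/mol in a conductor-like polarizable continuum model of acetonitrile, and the shift is -2.0 kcal/mol. Across the 318 steps counted in this class, the median shift of the barrier is -1.7 kcal/mol; eight of ten lie between -2.4 kcal/mol and -0.8 kcal/mol; this step, itself counted, lies within that span. As for a further step of this class, to get the barrier in the conductor-like model of acetonitrile, take 1.7 kcal/mol off the one in the gas phase, plus or minus 0.9 kcal/mol, the farthest that the span runs from its median; the margin is as wide as the shift scatters in the class and says nothing of a model's accuracy; more than half of the median shift is margin here (0.9 kcal/mol of 1.7 kcal/mol): the direction carries to a further step, the size much less so. Taking this step as the case, 27.8 kcal/mol less 1.7 kcal/mol is 26.1 kcal/mol; in the conductor-like model of acetonitrile the calculation finds 25.8 kcal/mol, so that 0.3 kcal/mol lies between the two, inside the margin; the barrier in the gas phase, left as it is, lies 2.0 kcal/mol from the value computed in the conductor-like model of acetonitrile.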